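Start with what is drawn. The cyanomethyl member is `[CH2:3]=[CH:9][O:1][CH2:7]/[CH:4]=[CH:5]/CC#N` and the benzyl member is `[CH2:3]=[CH:9][O:1][CH2:7]/[CH:4]=[CH:5]/Cc1ccccc1`. Reading the chain by labels: C3 is the terminal carbon of the vinyl group and is double-bonded to C9, O1 joins C9 to C7, and C7 carries C4, which is double-bonded to C5. The one thing that varies stands on C5: a methylene carbon bearing a cyano group in one member and a phenyl ring in the other. C5 is itself a reacting atom. C3-C5 forms and O1-C7 breaks in the same step. Also in that step, C9-O1 rises to a double bond, C7-C4 rises to a double bond, C3-C9 drops to a single bond and C4-C5 drops to a single bond. The products are `C=C[C@@H](CC#N)CC=O` and `C=C[C@@H](CC=O)Cc1ccccc1`. The transition state in both is a chair, with the reacting atoms in a ring of six.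

What should the group do to the barrier? The forecaster reasoned that the saturated carbon would cut off any conjugation with C5. The forecaster pictured the allyl fragment as slightly electron-poor at the transition state. A withdrawing cyanomethyl group there should raise the barrier slightly, and a benzyl group should leave it essentially unchanged. The forecaster concluded that the two barriers would be effectively the same, with the benzyl member a fraction lower.

A note on conventions: energies are given in electronic energy at ωB97M-V/def2-TZVP//B3LYP-D3(BJ)/def2-SVP in the gas phase, unless something else is named, and a barrier is counted from the reactant at its lowest located minimum. The blind forecast that the two barriers would come out about the same does not hold: the barrier in electronic energy above the reactant at its lowest located minimum at ωB97M-V/def2-TZVP//B3LYP-D3(BJ)/def2-SVP in the gas phase for the cyanomethyl member, 34.5 kcal/mol, is higher than that for the benzyl member, 33.1 kcal/mol. On the size of the gap, the blind forecast of 0.7 kcal/mol for the gap between the two barriers in electronic energy above the reactant at its lowest located minimum at ωB97M-V/def2-TZVP//B3LYP-D3(BJ)/def2-SVP in the gas phase came out 0.7 kcal/mol too small. In the calculation, the barrier in electronic energy above the reactant at its lowest located minimum at ωB97M-V/def2-TZVP//B3LYP-D3(BJ)/def2-SVP in the gas phase of the benzyl member lies 1.4 kcal/mol below that of the cyanomethyl member.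

Now the two transition states. For the bonds, by bond order is meant the Wiberg bond order in the IAO basis, at B3LYP-D3(BJ)/def2-SVP. The group sits on C5. The bond to ask about is C3-C5, then O1-C7. At the transition state of the cyanomethyl member, O1-C7 is further along than C3-C5. At the transition state of the benzyl member, C3-C5 is less advanced than O1-C7. Setting the two structures beside each other, the two members are about the same in the mean share of their change in bond order that the two forming and breaking bonds have made, the share of its change in bond order that C3-C5 has made, the share of its change in bond order that O1-C7 has made and the synchronicity, all at the transition state. For the place of the saddle point on the path, the transition state is central in both members.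

Where does the step end? Going by the calculation, the reaction energy in electronic energy between the separate, relaxed molecules of the two sides at ωB97M-V/def2-TZVP//B3LYP-D3(BJ)/def2-SVP in the gas phase for the cyanomethyl member, -18.1 kcal/mol, is lower than that for the benzyl member, -16.0 kcal/mol.

One last check on the barriers: the barrier in electronic energy above the reactant at its lowest located minimum at B3LYP-D3(BJ)/def2-SVP in the gas phase for the benzyl member, 27.8 kcal/mol, is lower than that for the cyanomethyl member, 29.4 kcal/mol.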